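Let us begin with what the forecaster has in front of it, and what it lacks. It has no energy, no length and no charge from the calculation. It has the two structures, the bonds that change, the level, the medium and the question asked. We write the drawing on the board: `c1ccc([C:8]#[N+:7][CH2-:6])cc1.Fc1ccc([C:5]#[CH:1])cc1>>Fc1ccc([C:5]2=[CH:1][CH2:6][N:7]=[C:8]2c2ccccc2)cc1`.

As drawn, from left to right, this step is a 1,3-dipolar cycloaddition of a nitrile ylide to an alkyne.

Partner A is `[CH2-:6][N+:7]#[C:8]c1ccccc1`, which bears C6, N7 and C8, and partner B is `[CH:1]#[C:5]c1ccc(F)cc1`, which bears C1 and C5.

Let us read the structures first. In partner A, N7 carries the formal positive charge and is triply bound to C8, which bears the phenyl ring. C6 is the methylene end, with the formal negative charge. In partner B, C1 is the alkyne carbon that bears hydrogen, and C5 bears the fluorophenyl ring. Two bonds must form, C8-C5 and C6-C1. The product as drawn holds a five-membered ring with one nitrogen in it.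

Now we follow the forecaster's line of thought. The forecaster reasoned that partner A should act as a strongly nucleophilic dipole. It expected the filled orbital of that dipole to feed the empty orbital of the alkyne. The forecaster thought, probably mistakenly, that C6 should be the most nucleophilic end of the dipole, which in a nitrile ylide of this kind is usually the nitrile carbon, C8. It expected the largest coefficient of the empty orbital on C1. The forecaster concluded that C6-C1 should lead and end up the shorter of the two forming bonds. It reasoned that C8-C5 should trail and stay long because it must join two substituted carbons. The forecaster argued that a strongly exothermic closure should give an early transition state. For the barrier from the preformed complex, it expected a small electronic barrier with an entropic cost on top.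

With that on the board, we turn to the calculation. The path runs in one stage.

We go to the transition state and take the two forming bonds one at a time. The optimised structure has a C6-C1 distance of 2.41 Å at the transition state. The forecast of 2.22 Å for C6-C1 was 0.19 Å too short.

The other forming bond comes next, and here the calculation has a C8-C5 distance of 2.53 Å. The forecast of 2.80 Å for C8-C5 was 0.27 Å too long.

For scale, we set beside these a C8-C5 distance of 1.50 Å at the product end of the path and a C6-C1 distance of 1.50 Å.

Lengths alone leave us wanting a second measure of how far the bonds have come. The charges are IAO charges and the bond orders are of Wiberg's kind, in the IAO basis, at B3LYP-D3(BJ)/def2-SVP.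

We write up C6-C1 with a bond order of 0.23 at the transition state and C8-C5 with a bond order of 0.17. Of the bonds already present in the partners, we have C5-C1 with a bond order of 2.60 and C6-N7 with a bond order of 1.44.

Now we put each forming bond on its own scale, from one end of the path to the other. C6-C1 has made 22% of its change in bond order, and C8-C5 has made 16% of its change in bond order. The two forming bonds have made 19% of their change in bond order on average. The blind forecast that the transition state would be early holds: the transition state is early.

What about the electrons at this point? Partner A has given up 0.14 e of charge at the transition state, and partner B has taken up 0.14 e of charge at the transition state. At a single atom, we pair C8 with a charge of -0.09 e at the reactant end of the path with C8 with a charge of 0.04 e at the transition state. Turning to the frontier orbitals of the separate partners, the gap from the HOMO of partner B to the LUMO of partner A at B3LYP-D3(BJ)/def2-SVP, 5.0 eV, is larger than the gap from the HOMO of partner A to the LUMO of partner B at B3LYP-D3(BJ)/def2-SVP, 4.3 eV.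

That leaves the energies, and we need to fix our convention before we write any of them down. What follows is free energy (harmonic, 1 M) at ωB97M-V/def2-TZVP on geometries from B3LYP-D3(BJ)/def2-SVP in the gas phase, with each barrier counted from the complex of the two partners, wherever nothing else is named.

Over the whole step, the calculation has a -79.5 kcal/mol reaction energy at ωB97M-V/def2-TZVP//B3LYP-D3(BJ)/def2-SVP in the gas phase, in free energy (harmonic, 1 M), between the minima at the two ends of the path.

Now we split the climb into its parts. Distortion comes next, and the electronic distortion energy of partner A at B3LYP-D3(BJ)/def2-SVP in the gas phase, 10.4 kcal/mol, is larger than that of partner B, 6.1 kcal/mol. Against that stands an electronic interaction energy of -13.3 kcal/mol between the two distorted partners at the transition state at B3LYP-D3(BJ)/def2-SVP in the gas phase. The 10.4 kcal/mol of electronic energy to distort partner A, the 6.1 kcal/mol of electronic energy to distort partner B and the electronic interaction energy of -13.3 kcal/mol between them add up to the barrier of 3.2 kcal/mol in electronic energy above the separated molecules at B3LYP-D3(BJ)/def2-SVP in the gas phase.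

One figure remains on our list. The climb comes out as a 15.4 kcal/mol barrier at ωB97M-V/def2-TZVP//B3LYP-D3(BJ)/def2-SVP in the gas phase, in free energy (harmonic, 1 M), above the complex of the two partners. The blind forecast of 16.0 kcal/mol for the barrier in free energy (harmonic, 1 M) above the complex of the two partners at ωB97M-V/def2-TZVP//B3LYP-D3(BJ)/def2-SVP in the gas phase was 0.6 kcal/mol too high, which counts as a hit.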